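I start with what is drawn. The reactant is `C[C:7]([S:8][CH2:4][CH:2]=[CH2:9])=[CH2:3]`. Sulfur S8 sits in the middle and has two carbon neighbours. On one side is C7, which carries a methyl group and a double bond to the methylene end C3. On the other side is the methylene C4, then C2, then the terminal methylene C9, with the double bond between C2 and C9. I count the chain from one end to the other: C3, C7, S8, C4, C2, C9. Six atoms, a double bond at each end, sulfur in between.

Now the product, `C[C:7](=[S:8])[CH2:3][CH2:9][CH:2]=[CH2:4]`. I go through the bonds one at a time. C3-C9 forms, joining the two methylene ends. S8-C4 breaks, and sulfur lets go of the allyl part. C7-S8 rises to a double bond. C4-C2 rises to a double bond. C3-C7 drops to a single bond. C2-C9 drops to a single bond. The methyl group stays on C7 in both structures. At the transition state the reacting atoms form a ring of six atoms, and the calculation gives its shape as a boat.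

What is open? How do C3-C9 and S8-C4 stand at points along the way? Where on the path does the transition state lie? Do the bonds change in one stage or in several? How high is the barrier?

I need conventions before any number. On energies: barriers are counted from the minimum at the reactant end of the path; unless something else is named they are given in electronic energy, in the gas phase, at B3LYP-D3(BJ)/def2-SVP. On bonds: bond orders are Wiberg bond orders in the IAO basis.

I take the shape of the path as my starting question. The calculation finds that along the path the bonds change in one stage. Good, I am looking for one saddle point and I walk straight through.

I pick a point in the middle of the stretch and look at the two ends of the chain and at the sulfur-carbon link. There, at 49% of the stretch of the path in which the bonds change the electronic energy at B3LYP-D3(BJ)/def2-SVP in the gas phase is 23.3 kcal/mol above the minimum at the reactant end of the path, with C3-C9 at 2.29 Å (bond order 0.30), S8-C4 at 2.38 Å (0.49).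

Where is the top, then? In the computed path the transition state lies at 55% of the stretch of the path in which the bonds change. And judged by how far the bond changes have come, the transition state is central.

For each of the two bonds I want its own midpoint. For the bond to sulfur, S8-C4 reaches half of its change at 49% of the stretch of the path in which the bonds change. For the bond between the methylene ends, C3-C9 reaches half of its change at 60% of that stretch.

Next I move past the top and look at the same two distances again, on the product side. Here at 74% of the stretch of the path in which the bonds change the electronic energy at B3LYP-D3(BJ)/def2-SVP in the gas phase is 17.7 kcal/mol above the minimum at the reactant end of the path, with C3-C9 at 1.89 Å (bond order 0.74), S8-C4 at 2.60 Å (0.17).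

That leaves the height of the climb. The path's own top corresponds to a 23.8 kcal/mol barrier in electronic energy above the minimum at the reactant end of the path at B3LYP-D3(BJ)/def2-SVP in the gas phase. On the same geometries the second method yields a 31.6 kcal/mol barrier in electronic energy above the minimum at the reactant end of the path at ωB97M-V/def2-TZVP//B3LYP-D3(BJ)/def2-SVP in the gas phase.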